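On the left of `CC(=O)OC[C@H:5]([C:3]#[CH:7])[O:8][S:9]C>>CC(=O)OC[CH:5]=[C:3]=[CH:7][S@@:9](C)=[O:8]`, C5 carries a hydrogen, an acetoxymethyl group, the alkyne carbon C3 and the oxygen O8, and O8 is bonded to S9, which carries a methyl group. C3 is triply bonded to C7, the alkyne end, which bears one hydrogen. C5 is a stereocentre as drawn. The step drawn here, read from left to right, is a [2,3]-sigmatropic rearrangement of a propargylic sulfenate to an allenyl sulfoxide. In the drawn step C5-O8 breaks and a new bond C7-S9 forms, joining sulfur to the alkyne end. The triple bond C7-C3 drops to a double bond, C3-C5 rises to a double bond, and O8-S9 rises to a double bond. New in the product is an allene running from C5 through C3 to C7, with C3 as its central carbon. C7 now bears S9 beside its hydrogen. S9 bears O8 as a sulfoxide oxygen beside its methyl group and C7, and it is the stereocentre of the product as drawn. Electronic energies in the gas phase, barriers from the reactant at its lowest located minimum; both levels on geometries from B3LYP-D3(BJ)/def2-SVP. -1.8 kcal/mol: by so much this step's barrier moves from M06-2X/def2-TZVP, 25.5 kcal/mol, to ωB97M-V/def2-TZVP, 23.7 kcal/mol. For that change the class's median is -1.9 kcal/mol over 138 steps computed alike; eight of ten lie between -2.5 kcal/mol and -1.2 kcal/mol; this step lies inside that span. What carries over to a next step computed alike is the barrier at M06-2X/def2-TZVP plus the class's median, with an allowance of 0.7 kcal/mol, as an estimate of the barrier at ωB97M-V/def2-TZVP: it held in eight of ten or more of these steps. With nothing added this step's barriers at M06-2X/def2-TZVP and at ωB97M-V/def2-TZVP lie 1.8 kcal/mol apart; the median puts the sum at 23.6 kcal/mol, a distance of 0.1 kcal/mol: within the allowance. The 138 steps counted include this step.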